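The bonds to make and break, by atom label, come straight off the drawing `F[C:5](=[CH2:7])[CH:6]=[O:3].CCO[CH:2]=[CH2:8]>>CCO[C@@H:2]1[CH2:7][C:5](F)=[CH:6][O:3][CH2:8]1`: C7-C2 and O3-C8 are the two new ones. As drawn, from left to right, this step is a hetero-Diels-Alder reaction of a heterodiene with an alkene. On the left stand two molecules. The heterodiene `[CH2:7]=[C:5](F)[CH:6]=[O:3]` is an unsaturated aldehyde with the chain O3, C6, C5, C7: a carbon-oxygen double bond between C6 and O3, joined through C5-C6 to a carbon-carbon double bond between C5 and C7. The alkene `[CH2:8]=[CH:2]OCC` is ethyl vinyl ether, with its double bond between C2 and C8. On the right stands one molecule, `CCO[C@H:2]1[CH2:8][O:3][CH:6]=[C:5](F)[CH2:7]1`, with a six-membered ring of five carbons and one oxygen. C7-C2 links the methylene end of the heterodiene to the substituted end of the alkene. O3-C8 links the aldehyde oxygen to the methylene end of the alkene. No bond is lost outright. C7-C5 drops to a single bond, C6-O3 drops to a single bond and C2-C8 drops to a single bond. C5-C6 rises to a double bond. C5 carries the fluorine and C6 one hydrogen. C2, with its hydrogen and ethoxy group, is drawn as a stereocentre of one configuration. The comparison is of electronic energies in the gas phase; by reaction energy is meant the difference between the separate, relaxed molecules of the two sides; one set of geometries, optimised at B3LYP-D3(BJ)/def2-SVP, serves both levels. This step's reaction energy reads -25.3 kcal/mol at B3LYP-D3(BJ)/def2-SVP and -19.1 kcal/mol at B3LYP-D3(BJ)/def2-TZVP: a shift of +6.2 kcal/mol. In this class, with 174 steps counted, the median shift is +7.1 kcal/mol and eight of ten fall between +6.6 kcal/mol and +7.9 kcal/mol; this step, one of those counted, lies under that span. Given a further step of the class, the reaction energy at B3LYP-D3(BJ)/def2-TZVP is estimated as the one at B3LYP-D3(BJ)/def2-SVP plus 7.1 kcal/mol, usually to within 0.8 kcal/mol, that span's farthest reach from its median; the margin tells how well the one level can stand in for the other in this class, not how accurate either is. This step by the rule: -25.3 kcal/mol plus 7.1 kcal/mol comes to -18.2 kcal/mol; the calculation at B3LYP-D3(BJ)/def2-TZVP has -19.1 kcal/mol, 0.9 kcal/mol away, outside the margin.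

How often such an estimate holds was counted on some computed cases of the class; for further cases it may hold less often.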